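A: Take `C/[N:1]=[C:3](\C1CCCC1)[N:7]=[N+:5]=[N-:2]>>C[n:1]1[c:3](C2CCCC2)[n:7][n:5][n:2]1`. A methyl group sits on N1, a cyclopentyl ring sits on C3, and C3 also carries the azide chain through N7.

B: And the azide chain itself?

A: N7 is bonded to C3 and to N5, N5 carries the formal positive charge, and N2 at the tip carries the formal negative charge.

B: How are N1 and N2 linked in the reactant?

A: Through a chain. N1 is double-bonded to C3, C3 is single-bonded to N7, N7 and N5 are joined by a double bond, and N5 and N2 by another. The chain N1, C3, N7, N5, N2 has five atoms, so a bond between its two ends closes a five-membered ring.

B: Is that what the product shows?

A: Yes. The product is a tetrazole, one ring of four nitrogens and one carbon, with N1-N2 as the new bond. The methyl group is still on N1 and the cyclopentyl ring is still on C3. The drawn product thus holds two five-membered rings, joined through C3.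

B: Does anything leave?

A: Nothing does. Reactant and product hold the same atoms, all the hydrogens stay on the methyl group and the cyclopentyl ring, and no bond breaks. One bond forms, N1-N2.

B: What does that do to the neighbours of each atom?

A: N1 has two neighbours in the reactant, the methyl carbon and C3, and three in the product, where N2 joins them. N2 has one neighbour in the reactant, N5, and two in the product. C3 has three neighbours on both sides, and N7 has two. The formal charges on N5 and N2 are gone in the product as drawn.

B: How high is the barrier to that ring closure?

A: Energies are electronic, at B3LYP-D3(BJ)/def2-SVP; the barrier is counted from the minimum at the reactant end of the path; each number in a solvent rests on single points at the gas-phase geometries and is set against the gas phase; 0.5 kcal/mol or less counts as about the same. The calculation gives the ring closure a barrier of 13.2 kcal/mol in the gas phase.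

B: With the conductor-like model, acetonitrile lowers the barrier by 0.8 kcal/mol; toluene lowers it by 0.4 kcal/mol: the second counts as about the same as in the gas phase.

A: With SMD, acetonitrile lowers the barrier by 1.3 kcal/mol; toluene lowers it by 0.8 kcal/mol.

B: The conductor-like model and SMD lie within 0.5 kcal/mol of each other in the barrier, for each solvent.

A: By charge is meant the IAO charge.

B: The labelled atoms are N1 with its methyl group, C3 with its cyclopentyl ring, and the azide nitrogens N7, N5 and N2; at them N1-N2 forms, and C3-N7, N1-C3 and N5-N2 change their bond order.

A: The labelled atoms bear 0.25 e less charge, whatever its sign, at the transition state than at the reactant end of the path.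

B: Take 100 steps computed alike whose labelled atoms bear over 0.10 e less charge, signs aside, at the transition state: acetonitrile in the conductor-like model lowers the barrier in 31 of them, leaves it about the same in 37 and raises it in 32; this step is among the 31 with the lower barrier; in SMD acetonitrile lowers this step's barrier.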